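Start with what sits on the reacting atoms of `CC(C)Cc1nncnn1`. One ring carbon carries an isobutyl group, the other ring carbon carries a plain hydrogen, and each carbon of `C#C` carries one hydrogen. The ring has six atoms, four of them nitrogen. With labels on, the step is drawn as `CC(C)C[c:9]1[n:4][n:1][cH:2][n:7][n:5]1.[CH:6]#[CH:11]>>CC(C)C[C@:9]12[N:4]=[N:1][C@H:2]([N:7]=[N:5]1)[CH:11]=[CH:6]2`.

The isobutyl group stands on C9 and the hydrogen on C2, and these two carbons are linked through N4-N1 on one side and through N5-N7 on the other. The step drawn here, read from left to right, is a Diels-Alder reaction of an azine with an alkyne. Two bonds form, C9-C6 and C2-C11. In the product, C9 and C2 are joined by three bridges: N4-N1, N5-N7 and C6-C11. As drawn, N4-N1 and N5-N7 rise to double bonds, C9-N4, C9-N5, N1-C2 and N7-C2 drop to single bonds, and C6-C11 drops from a triple to a double bond.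

A synthetic chemist wants two answers from this drawing. How high is the climb to the saddle point, and how much energy does the whole step give back? And how far do those answers differ from one level of theory to another?

The saddle point and the minima on both sides were optimised at B3LYP-D3(BJ)/def2-SVP; every other level here is a single point on those structures. Unless something else is named, an energy here is an electronic energy at B3LYP-D3(BJ)/def2-SVP in the gas phase and a barrier is counted from the separated molecules. For the climb, the calculation lands on a barrier of 13.9 kcal/mol at B3LYP-D3(BJ)/def2-SVP in the gas phase, in electronic energy, above the separated molecules. For the whole step, it comes to a -40.8 kcal/mol reaction energy at B3LYP-D3(BJ)/def2-SVP in the gas phase, in electronic energy, between the separate, relaxed molecules of the two sides.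

Now take another level on the same structures, M06-2X/6-311+G(d,p). Its single point puts the climb at a barrier of 16.4 kcal/mol at M06-2X/6-311+G(d,p)//B3LYP-D3(BJ)/def2-SVP in the gas phase, in electronic energy, above the separated molecules. The whole step stands at a -38.8 kcal/mol reaction energy at M06-2X/6-311+G(d,p)//B3LYP-D3(BJ)/def2-SVP in the gas phase, in electronic energy, between the separate, relaxed molecules of the two sides. Set against B3LYP-D3(BJ)/def2-SVP, M06-2X/6-311+G(d,p)//B3LYP-D3(BJ)/def2-SVP raises the barrier, counted from the separated molecules, by 2.5 kcal/mol; both barriers are in electronic energy in the gas phase.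

Next comes ωB97X-D/6-311+G(d,p), with the same basis set as the level just used. The climb there is a barrier of 19.1 kcal/mol at ωB97X-D/6-311+G(d,p)//B3LYP-D3(BJ)/def2-SVP in the gas phase, in electronic energy, above the separated molecules. For the whole step we get a -39.0 kcal/mol reaction energy at ωB97X-D/6-311+G(d,p)//B3LYP-D3(BJ)/def2-SVP in the gas phase, in electronic energy, between the separate, relaxed molecules of the two sides. Set against B3LYP-D3(BJ)/def2-SVP, ωB97X-D/6-311+G(d,p)//B3LYP-D3(BJ)/def2-SVP raises the barrier, counted from the separated molecules, by 5.2 kcal/mol; both barriers are in electronic energy in the gas phase.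

Two more single points stay with that method and change the basis set. The one with the basis set of the geometry's own level is ωB97X-D/def2-SVP. It gives a barrier of 17.5 kcal/mol at ωB97X-D/def2-SVP//B3LYP-D3(BJ)/def2-SVP in the gas phase, in electronic energy, above the separated molecules, and for the whole step a -42.5 kcal/mol reaction energy at ωB97X-D/def2-SVP//B3LYP-D3(BJ)/def2-SVP in the gas phase, in electronic energy, between the separate, relaxed molecules of the two sides. Set against B3LYP-D3(BJ)/def2-SVP, ωB97X-D/def2-SVP//B3LYP-D3(BJ)/def2-SVP raises the barrier, counted from the separated molecules, by 3.6 kcal/mol; both barriers are in electronic energy in the gas phase.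

That leaves ωB97X-D/def2-TZVP. Here the climb comes out as a barrier of 20.2 kcal/mol at ωB97X-D/def2-TZVP//B3LYP-D3(BJ)/def2-SVP in the gas phase, in electronic energy, above the separated molecules. The whole step comes to a -37.6 kcal/mol reaction energy at ωB97X-D/def2-TZVP//B3LYP-D3(BJ)/def2-SVP in the gas phase, in electronic energy, between the separate, relaxed molecules of the two sides. Set against B3LYP-D3(BJ)/def2-SVP, ωB97X-D/def2-TZVP//B3LYP-D3(BJ)/def2-SVP raises the barrier, counted from the separated molecules, by 6.3 kcal/mol; both barriers are in electronic energy in the gas phase.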